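Shown the step `c1(-c2ccccc2)c2c(ccc(c2)Cl)c(n(c1/[NH+:9]=[C:5](/C)c1ccc(F)cc1)C)=O.C[c:1]1[nH:3]cc[cH:7]1.P(=O)(Oc1ccccc1)([O-])Oc1ccccc1>>[NH+:3]1C=C[C@@H:7]([C:1]=1C)[C@@:5](C)([NH:9]c1n(C)c(c2ccc(Cl)cc2c1-c1ccccc1)=O)c1ccc(cc1)F.O=P(Oc1ccccc1)(Oc1ccccc1)[O-]`, the forecaster reasoned that the ring carbon C7 of the pyrrole would attack the iminium carbon C5 of the substrate. The step is an addition of an indole or pyrrole to an iminium ion, with a phosphate beside both.

In the substrate, C5 carries a methyl group and a fluorophenyl group and is double-bonded to N9, which bears the positive charge. In the pyrrole, C1 carries the methyl group, while C7 and N3 are the two ring atoms bonded to C1. C5-C7 is the one bond drawn as forming. In the product, C5 is bonded to its methyl group, its fluorophenyl group, N9 and C7, and the positive charge stands on N3. The diphenyl phosphate is drawn unchanged on both sides.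

The forecaster reasoned that the positive charge and the heteroaryl group on N9 would activate C5 strongly. It judged that the fluorophenyl group would stabilise the cation by conjugation and make C5 less electrophilic. The forecaster assumed that a tight contact with the phosphate would hold the proton on N9 strongly and greatly reduce the electrophilicity of the iminium. The pyrrole ring was thought to pay for the addition with its delocalisation. The forecaster expected attack at C7 to give a less delocalised cation than attack at the alpha position, but the methyl group on C1 and N3 should stabilise it well. The forecaster concluded that the product should lie uphill of the reactants or level with them; a moderately late transition state should accompany that. The forecaster inferred a single value for the barrier from this balance. The forecaster thought the forming bond typical of cation-arene carbon-carbon bond formation, and it reasoned that the late character would tighten it slightly.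

Behind energies and structures stands the neural network potential OrbMol v2. Gas-phase electronic energy is meant, counted from the path's first minimum, where nothing else is named; in that minimum the molecules lie together as one complex.

The calculation gives the step a 20.3 kcal/mol barrier. The blind guess of 16.0 kcal/mol for the barrier lay 4.3 kcal/mol too low. The two sides of the step differ by a reaction energy of 14.6 kcal/mol between the path's two minima, where the products lie together as an ion pair. A single starting conformer lies behind the barrier.

Next come the bonds themselves. Bond orders are Wiberg values, by GFN2-xTB. The bond being made appears as C5-C7 with a bond order of 0.40 at the transition state, beside C5-N9 with a bond order of 1.28. The two ring bonds at C1 appear as C7-C1 with a bond order of 1.22 and C1-N3 with a bond order of 1.43.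

The length of the new bond comes last, with C5-C7 at 1.60 Å at the path's end. Against that stands C5-C7 measuring 2.08 Å in the transition structure. The guess of 2.05 Å for C5-C7 ended up 0.03 Å too short. The potential approximates ωB97M-V with def2-TZVPD. To match DFT on like steps, the energy of the saddle point was raised by four tenths of a kcal/mol.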